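In `Cl[C:8]1=[C:4](c2ncco2)[O:7][C:3](=[O:5])[C:2]1=[O:6]>>[O+:5]#[C-:3].Cl[C:8]([C:4](c1ncco1)=[O:7])=[C:2]=[O:6]` the bonds that have to go are O7-C3 and C3-C2, and the drawing asks for no new link between atoms that were unconnected. Two bonds break, none forms, and both broken bonds meet at C3. The starting material is a five-membered ring made of C2, C3, O7, C4 and C8. Chlorine sits on C8, a second five-membered ring holding nitrogen and oxygen sits on C4, and the carbonyl oxygens are O5 on C3 and O6 on C2. C3 is bonded to both O7 and C2, so cutting those two bonds lifts it out of the ring, and it leaves with O5 as carbon monoxide. What stays behind is an open chain. In that chain O7-C4 rises to a double bond, C8-C4 drops to a single bond, and C2-C8 rises to a double bond, with O6 still on C2, while in the carbon monoxide C3-O5 rises to a triple bond. The step drawn here, read from left to right, is a loss of carbon monoxide from a furan-2,3-dione to an alpha-oxoketene.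

Anyone who makes rings like this one has a few plain questions here. How high is the barrier to losing carbon monoxide? How much energy separates the ring from the two products? And how far do those two numbers differ from one level of theory to another?

The saddle point and the minima on both sides were optimised at B3LYP-D3(BJ)/def2-SVP, and every other level named below is a single point on those geometries. Unless something else is named, an energy here is an electronic energy at B3LYP-D3(BJ)/def2-SVP in the gas phase, and a barrier is counted from the reactant at its lowest located minimum. The ring faces a 33.5 kcal/mol barrier in electronic energy above the reactant at its lowest located minimum at B3LYP-D3(BJ)/def2-SVP in the gas phase. A change of basis set gives a 32.5 kcal/mol barrier in electronic energy above the reactant at its lowest located minimum at B3LYP-D3(BJ)/6-31G(d)//B3LYP-D3(BJ)/def2-SVP in the gas phase. A second single point, with a different functional and a different basis set, gives a 32.2 kcal/mol barrier in electronic energy above the reactant at its lowest located minimum at ωB97M-V/def2-TZVP//B3LYP-D3(BJ)/def2-SVP in the gas phase. A third single point, again with its own functional and basis set, gives a 33.7 kcal/mol barrier in electronic energy above the reactant at its lowest located minimum at ωB97X-D/6-311+G(d,p)//B3LYP-D3(BJ)/def2-SVP in the gas phase.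

Now the far end of the step, with carbon monoxide and the ketene apart from each other. The geometry's own level shows a reaction energy of 26.2 kcal/mol in electronic energy between the separate, relaxed molecules of the two sides at B3LYP-D3(BJ)/def2-SVP in the gas phase. The change of basis set shows a reaction energy of 26.2 kcal/mol in electronic energy between the separate, relaxed molecules of the two sides at B3LYP-D3(BJ)/6-31G(d)//B3LYP-D3(BJ)/def2-SVP in the gas phase. The second single point shows a reaction energy of 18.4 kcal/mol in electronic energy between the separate, relaxed molecules of the two sides at ωB97M-V/def2-TZVP//B3LYP-D3(BJ)/def2-SVP in the gas phase. The third shows a reaction energy of 19.9 kcal/mol in electronic energy between the separate, relaxed molecules of the two sides at ωB97X-D/6-311+G(d,p)//B3LYP-D3(BJ)/def2-SVP in the gas phase.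

How far does each single point stand from the geometry's own level on the barrier? Going from B3LYP-D3(BJ)/def2-SVP to B3LYP-D3(BJ)/6-31G(d)//B3LYP-D3(BJ)/def2-SVP, in electronic energy in the gas phase, moves the barrier, counted from the reactant at its lowest located minimum, by 1.0 kcal/mol, which counts as about the same. For the second single point, going from B3LYP-D3(BJ)/def2-SVP to ωB97M-V/def2-TZVP//B3LYP-D3(BJ)/def2-SVP, in electronic energy in the gas phase, lowers the barrier, counted from the reactant at its lowest located minimum, by 1.3 kcal/mol. For the third, going from B3LYP-D3(BJ)/def2-SVP to ωB97X-D/6-311+G(d,p)//B3LYP-D3(BJ)/def2-SVP, in electronic energy in the gas phase, moves the barrier, counted from the reactant at its lowest located minimum, by 0.2 kcal/mol, which counts as about the same.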